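`[CH:3]#[N+:6][O-:7].O=C1C=CC(=O)N1C[CH:1]=[CH2:4]>>O=C1C=CC(=O)N1C[C@@H:1]1[O:7][N:6]=[CH:3][CH2:4]1`

`C[C:3]#[N+:6][O-:7].O=C1C=CC(=O)N1C[CH:1]=[CH2:4]>>C[C:3]1=[N:6][O:7][C@@H:1](CN2C(=O)C=CC2=O)[CH2:4]1`

Taken from left to right as drawn, the one reaction is a 1,3-dipolar cycloaddition of a nitrile oxide to an alkene and so is the other.

The single change between the two structures is the group on C3: the hydrogen member carries a hydrogen atom there, the methyl member a methyl group. Two molecules stand on the left-hand side of each reaction. One is the nitrile oxide, a chain of C3, N6 and O7 with a C3-N6 triple bond, a positive formal charge on N6 and a negative one on O7. The other is a maleimide whose ring nitrogen bears an allyl group; C4 is the terminal methylene carbon of its C4-C1 double bond, and C1 is the alkene carbon joined to the methylene group on that nitrogen. One molecule stands on the right-hand side, with a new five-membered ring of O7, N6, C3, C4 and C1. In both members two bonds form, C3-C4 and O7-C1. Every atom pair bonded on the left-hand side stays bonded: C4-C1 drops to a single bond, C3-N6 is drawn double in place of triple, and the formal charges are gone. The changed group sits on C3 itself, an atom whose bonds change. On the left-hand side, C3 is the end of the chain; on the right-hand side, it is the ring carbon bonded doubly to N6 and singly to C4.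

A reaction energy is, for both members, the difference between the separate, relaxed molecules of the two sides, left-hand side subtracted from right-hand side; a difference of 1.0 kcal/mol or less is too close to call; above that, the lower reaction energy is the more negative or less positive one; at neither level is a structure relaxed again: reactants and products stand as optimised at B3LYP-D3(BJ)/def2-SVP; the reaction energies compared are electronic ones, for the gas phase.

At B3LYP/def2-SVP the hydrogen member shows a reaction energy of -40.8 kcal/mol, the methyl member one of -39.3 kcal/mol; the hydrogen member's reaction energy is the lower of the two, by 1.5 kcal/mol.

Taken at B3LYP-D3(BJ)/def2-SVP, the reaction energy is -46.6 kcal/mol in the hydrogen member's case and -47.2 kcal/mol in the methyl member's, 0.6 kcal/mol from each other: no lower member is named.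

Subtracting the hydrogen member's reaction energy from the methyl member's gives the energy of a formal exchange: the methyl member's reaction forwards, the hydrogen member's backwards.

As the level changes, the hydrogen member's reaction energy shifts by -5.8 kcal/mol, the methyl member's by -7.9 kcal/mol; the difference between the two changes by 2.1 kcal/mol, from +1.5 kcal/mol to -0.6 kcal/mol.

The count for this class covers 865 pairs built from 961 reactions: the median shift of a reaction energy is 7.4 kcal/mol in size, the median change of a difference 0.6 kcal/mol; eight in ten differences change by 1.3 kcal/mol or less; ranking is possible at B3LYP/def2-SVP for 597 pairs: at B3LYP-D3(BJ)/def2-SVP the ranking comes out the same in 528, opposite in 8, too close to call in 61; this pair was itself counted.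

Looking ahead to the next pair of this class, the difference at B3LYP-D3(BJ)/def2-SVP can be put equal to the one at B3LYP/def2-SVP, a rule that is off by 1.3 kcal/mol or less eight times out of ten; of the 597 ranked pairs the ranking survives in 528; single reaction energies are shifted at least twice as much, 7.4 kcal/mol against 0.6 kcal/mol in the median; whether either level is right in itself, these counts do not say.

Held against that rule, this pair's difference changes by 2.1 kcal/mol, outside the rule's 1.3 kcal/mol; and a ranking is possible at B3LYP/def2-SVP (the hydrogen member lower) but not at B3LYP-D3(BJ)/def2-SVP.

How often such an estimate holds was counted on some computed cases of the class; for further cases it may hold less often.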